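The forecaster could see the two drawn structures, the list of bonds that change, and the level and medium of the calculation; it could see no energy, no length and no bond order. The reactant is `[H]/[N:7]=[C:5](/[C:2](O)=[C:3](/C)O)[NH2:6]` and the product is `C[C:3](O)([C:2](O)=[C:5]=[NH:7])[NH2:6]`. In the drawing the amino nitrogen N6 sits on C5, the carbon that also carries the imine nitrogen N7. C5 is joined to C2, and C2 to C3, the carbon that bears a methyl group and a hydroxyl group. Across the step C3-N6 forms and C5-N6 breaks. The amino group thus moves from one end of a three-carbon chain to the other, and the reacting atoms N6, C5, C2 and C3 close a ring of four atoms at the transition state.

From these structures the forecaster reasoned that a migrating group in a four-membered arrangement could not keep good overlap with both carbons at once. It reasoned that the hydroxyl groups and the imine nitrogen should stabilise the conjugated reactant, and that the product would give up this conjugation for a cumulated unit next to a saturated carbon. The forecaster concluded that the barrier should be high. The forecaster pictured N6 bridging the two carbons roughly evenly, and it expected the old bond to C5 to be somewhat shorter than the new bond to C3. The forecaster judged the step to be energetically costly, and it inferred that the transition state should look like the product.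

The geometry comes next. The bond that is given up starts with C5-N6 at 1.36 Å at the reactant end of the path, and the new one ends with C3-N6 at 1.46 Å at the product end of the path. Between these ends the calculation gives a saddle point with a single imaginary frequency of 413i cm-1, and there C3-N6 at the transition state, 1.97 Å, is longer than C5-N6, 1.50 Å. On the motion along that mode, of the stretching of the two forming and breaking bonds in the imaginary mode, C3-N6 makes up 98%.

How far have the bonds changed at that point? For the terms used, bond orders are Wiberg bond orders in the IAO basis and charges are IAO charges, at B3LYP-D3(BJ)/def2-SVP. The calculation gives a bond order of 0.45 for C3-N6 at the transition state and a bond order of 0.88 for C5-N6. On the same scale, the two forming and breaking bonds have made 36% of their change in bond order on average. The carbon chain is described by a bond order of 1.06 for C2-C3 and a bond order of 1.31 for C2-C5, and the imine end by a bond order of 1.66 for C5-N7. The charges speak to the carbon that receives the nitrogen: the calculation gives C3 with a charge of 0.14 e at the reactant end of the path and then C3 with a charge of 0.38 e at the transition state. As for the course of the path, the path runs in two stages through a single transition state, with no minimum between them.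

The question of height remains. For the energies, what follows is electronic energy at ωB97M-V/def2-TZVP on geometries from B3LYP-D3(BJ)/def2-SVP in the gas phase wherever nothing else is named, with each barrier counted from the minimum at the reactant end of the path. The calculation gives a 65.5 kcal/mol barrier in electronic energy above the minimum at the reactant end of the path at ωB97M-V/def2-TZVP//B3LYP-D3(BJ)/def2-SVP in the gas phase. Across the whole step it gives a reaction energy of 31.0 kcal/mol in electronic energy between the minima at the two ends of the path at ωB97M-V/def2-TZVP//B3LYP-D3(BJ)/def2-SVP in the gas phase.

The verdicts can now be taken item by item. On the new bond: the blind forecast of 1.95 Å for C3-N6 at the transition state came out 0.02 Å too short, which counts as a hit. On the old bond: the forecast of 1.90 Å for C5-N6 came out 0.40 Å too long. On the position of the saddle point along the path: the blind forecast that the transition state would be late does not hold: the transition state is early. On the barrier: the blind forecast of 48.0 kcal/mol for the barrier in electronic energy above the minimum at the reactant end of the path at ωB97M-V/def2-TZVP//B3LYP-D3(BJ)/def2-SVP in the gas phase came out 17.5 kcal/mol too low.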